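The first look at the structures goes to the reaction as drawn: `c1cc(ccc1)CNc1nc2c(cc(OC)c(c2)OC)c(n1)Nc1cc([C:9]#[CH:6])ccc1.[N:8](C1CCCCC1)=[N+:5]=[N-:2]>>C1([n:8]2[cH:6][c:9]([n:2][n:5]2)-c2cc(ccc2)Nc2nc(NCc3ccccc3)nc3cc(OC)c(OC)cc23)CCCCC1`

Read left to right, the step is a cycloaddition of an azide to a terminal alkyne that gives the 1,4-triazole.

The forecaster was given the structures, the bonds that change, the method and what was asked, and no number. The forecaster thought that the cost of bending both partners would dominate the barrier. It reasoned that neither partner was strongly activated. The forecaster judged the alkyl azide to be a fairly ordinary dipole. It thought that the large ring system was remote and would act only through the aryl ring. Conjugation with that ring should ease the distorted alkyne slightly, and dispersion contact between the partners should help a little in the gas phase.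

The substrate carries its alkyne on an aryl ring, with C9 bonded to that ring and C6 bearing the hydrogen. The cyclohexyl azide carries its cyclohexyl group on N8, N5 is the central nitrogen and N2 is the terminal one. In the product C6-N8 and C9-N2 are new bonds.

The forecaster reasoned that the unsubstituted N2 could approach closer than the substituted N8. The aryl group on C9 should impede approach at that carbon, while the open C6 should offer no such obstacle. It judged that these effects would partly cancel and that C9-N2 would remain slightly shorter than C6-N8.

Geometries and energies stem from OrbMol v2, a neural network potential. The potential was trained to match ωB97M-V with def2-TZVPD. A small network trained on related steps at the potential's target DFT level corrected both geometries and energies.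

The zero is the isolated molecules, in gas-phase electronic energy.

The computation yields a 14.2 kcal/mol barrier. The blind guess of 19.0 kcal/mol for the barrier ended up 4.8 kcal/mol too high. The barrier comes from a single starting conformer.

For the step as a whole, the numbers include an energy change of -76.7 kcal/mol between the isolated, relaxed molecules of the two sides.

Turning to the bonds, charges and Wiberg bond orders come from GFN2-xTB. The saddle point shows C6-N8 with a bond order of 0.32 at the transition state beside C9-N2 with a bond order of 0.25. Within the alkyne unit it has C6-C9 with a bond order of 2.50, and across the azide unit come N8-N5 with a bond order of 1.43 and N5-N2 with a bond order of 2.11.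

The optimised product structure has a C6-N8 separation of 1.35 Å at the product end of the path and C9-N2 measuring 1.36 Å at the product end of the path.

The saddle-point geometry has a C6-N8 distance of 2.04 Å at the saddle. The forecast of 2.21 Å for C6-N8 ended up 0.17 Å too long. At the terminal nitrogen the same geometry has C9-N2 measuring 2.19 Å in the transition structure. The guess of 2.12 Å for C9-N2 came out 0.07 Å too short. The forecast that C9-N2 would be shorter than C6-N8 at the saddle did not hold.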